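`C[C@@H:7](C1CC1)[CH2:6][O:4][CH:9]=[O:5]>>C[C:7](C1CC1)=[CH2:6].[O:4]=[CH:9][OH:5]`

`C[C@@H:7](c1ccc([N+](=O)[O-])cc1)[CH2:6][O:4][CH:9]=[O:5]>>C[C:7](c1ccc([N+](=O)[O-])cc1)=[CH2:6].[O:4]=[CH:9][OH:5]`

Read from left to right, both reactions drawn here are of one class: each is an ester pyrolysis (syn elimination of an acid from a carboxylic or carbonic ester).

Same core in the cyclopropyl member and the 4-nitrophenyl member: a formate ester. C6 is a methylene carbon bonded to O4, O4 is bonded to the formyl carbon C9, and C9 carries the carbonyl oxygen O5. Next to C6 sits C7, a stereocentre bearing H7, a methyl group and one other group. The bond changes are identical in both reactions: H7-O5 forms, H7-C7 breaks and C6-O4 breaks. C7-C6 rises to a double bond, O4-C9 rises to a double bond, and C9-O5 drops to a single bond. At the transition state the reacting atoms form a ring of six atoms: H7, C7, C6, O4, C9 and O5.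

The one change between the members is that other group on C7. In the cyclopropyl member it is a ring of three carbons, attached to C7 through one ring carbon. In the 4-nitrophenyl member it is a benzene ring attached to C7, with a nitro group opposite that attachment. In both, the group is bonded directly to a reacting atom.

Each member gives an alkene, with the methyl and the varied group on C7 and a methylene end at C6. The other product is formic acid, where O4 is the carbonyl oxygen on C9 and O5 carries the former H7.

Electronic energy and the level B3LYP-D3(BJ)/def2-SVP apply to every barrier here; each structure is the one optimised in the gas phase, with the solvent model added by a single-point calculation; at 1.0 kcal/mol or less a gap counts as too close to call; both members' barriers are counted from the reactant at its lowest located minimum.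

For the cyclopropyl member the barrier in the gas phase is 49.6 kcal/mol, for the 4-nitrophenyl member it is 45.9 kcal/mol; the 4-nitrophenyl member's is the lower by 3.7 kcal/mol.

The cyclopropyl member's barrier stands at 49.4 kcal/mol and the 4-nitrophenyl member's at 45.9 kcal/mol in a conductor-like polarizable continuum model of toluene; the gap is 3.5 kcal/mol, and the lower barrier is the 4-nitrophenyl member's.

Between the gas phase and the conductor-like model of toluene the two barriers move by -0.2 kcal/mol (the cyclopropyl member) and 0.0 kcal/mol (the 4-nitrophenyl member); with its sign, as the 4-nitrophenyl member's barrier less the cyclopropyl member's, the gap reads -3.7 kcal/mol and then -3.5 kcal/mol: a move of 0.2 kcal/mol.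

For the 195 pairs counted in this class, which 216 reactions make up, 0.4 kcal/mol is the median size of a barrier's move and 0.4 kcal/mol that of a gap's; eight of ten gaps move by 0.8 kcal/mol or less; the order that is called in the gas phase, in 136 pairs, stands in the conductor-like model of toluene in 130, is turned round in none and is too close to call in 6; this pair is among those counted.

When a further pair of the class is taken up, take the gap in the gas phase as the estimate of the gap in the conductor-like model of toluene, usually to within 0.8 kcal/mol; a barrier by itself moves by 0.4 kcal/mol in the median, no further than a gap (0.4 kcal/mol); what is counted is what the change of medium does to a pair's gap, not the error of the continuum model.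

This pair's gap moves by 0.2 kcal/mol, within the allowance of 0.8 kcal/mol; and the order stands: the lower barrier is the 4-nitrophenyl member's in the gas phase and in the conductor-like model of toluene.

How often such an estimate holds was counted on some computed cases of the class; for further cases it may hold less often.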